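The bonds that change in this case appear in the following step: `[Pd+:2]<-1(<-[P:5](c2c([P:3]1(C)C)cccc2)(C)C)[CH2:6][CH2:1]c1cn2c(c(nc2cc1)-c1ccc(cc1)O)NC1CCCCC1>>[PdH+:2]<-1<-2(<-[P:5](C)(C)c3ccccc3[P:3]2(C)C)<-[CH:1](c2cn3c(cc2)nc(-c2ccc(cc2)O)c3NC2CCCCC2)=[CH2:6]1`. As drawn, Pd2-H1 forms, and C1-H1 breaks; C1 joins Pd2 as part of the bound alkene. The change drawn is a beta-hydride elimination at cationic palladium. The ligands of Pd2 at the start include bis(dimethylphosphino)benzene, its two phosphorus atoms, P3 and P5, each carrying two methyl groups and joined through the benzene ring. The remaining hold on Pd2 at the start is C6, which leads to C1, and C1 carries a fused heteroaryl ring system with a cyclohexylamino group and a hydroxyphenyl group. A neural network potential named OrbMol v2 supplied coordinates and energies. At the start H1 and C1 are held by Pd2 in an agostic contact that is not drawn. The system carries one positive charge, with no counterion. On Pd2, C6 lies opposite P3 at the start and the former H1 opposite P5 at the end; rearranged forms were not examined.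

The forecaster saw the drawing, the kind of step and a note on the starting form, and no number. It judged the start to lie far along the path, with the agostic C1-H1 bond already stretched and little reorganisation left, and it took a cationic, electron-poor metal held by a rigid chelate to promise a small barrier. It saw no hindrance from the methyl groups on P3 and P5, and it credited the tight bite of the benzene-backed chelate with keeping the open site available. It judged the product burdened by a hydride opposite a phosphorus, an unfavourable pairing of two strong donors, while the heteroaryl ring on C1 stabilised the new double bond yet weakened its hold on the metal, and a cationic palladium gave back little electron density to the alkene. It therefore placed the product slightly uphill of the agostic alkyl. From that mild uphill step it inferred a late saddle point, with Pd2-H1 already near its final hydride length and C1-H1 well stretched beyond its agostic length.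

The calculation defines three points along the path, and the reacting bonds come first. Pd2-H1 is 1.60 Å in the transition state and 1.58 Å in the second minimum, while C1-H1 passes from 1.20 Å in the first minimum to 1.69 Å in the transition state. The guess for Pd2-H1 in the transition structure, 1.62 Å, lay 0.02 Å too long. On C1-H1 at the saddle the forecaster gave 1.42 Å, which is 0.27 Å too short. The carbon chain on the metal follows. In the first minimum Pd2-C1 is 2.32 Å, at the transition state 2.28 Å, and Pd2-C6 moves from 2.04 Å through 2.14 Å at the saddle point to 2.30 Å. In the first minimum C6-C1 is 1.49 Å, at the transition state 1.41 Å, in the second minimum 1.36 Å. The chelate responds as well. Pd2-P3 moves from 2.33 Å in the first minimum to 2.28 Å in the transition state and to 2.22 Å in the second minimum, and Pd2-P5 goes from 2.23 Å through 2.30 Å in the transition state to 2.34 Å. The angle C6-Pd2-P5 reads 99° at the saddle, against 97° in the first minimum and 90° in the second minimum.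

The energies complete the account. OrbMol v2 imitates ωB97M-V/def2-TZVPD, and a small network trained at that level on similar steps corrected the electronic energies. Electronic energies contain no zero-point energy, while a hydrogen moves in this step. The zero is the first minimum, with gas-phase electronic energy. The path makes a climb of 3.2 kcal/mol to the saddle point. The path was followed from one initial conformer. The forecast of 5.0 kcal/mol for the barrier lay 1.8 kcal/mol too high. Counted from the start, the final form is 1.2 kcal/mol lower. For end minus start the guess was 3.0 kcal/mol, 4.2 kcal/mol too high.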